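`C[C@H]1[C@H]2[C@H](OC[C@@H]2[C:4]([C@@H](C)[C@@H](C)O)=[O:5])O[C@H]1C.[RuH:3]<-1<-2<-3<-4<-5<-6(<-[cH]7[cH]5[cH]1[cH]2[cH]3[cH]74)[N](S(c1ccc(C)cc1)(=O)=O)CC[NH2:6]6`

Next to the metal Ru3 sit the hydride H3 and the amine nitrogen N6, which holds the proton H6 and a second hydrogen; the other partner is a ketone with its carbonyl group at C4-O5, and the whole step reads `C[C@H]1[C@H]2[C@H](OC[C@@H]2[C:4]([C@@H](C)[C@@H](C)O)=[O:5])O[C@H]1C.[RuH:3]<-1<-2<-3<-4<-5<-6(<-[cH]7[cH]5[cH]1[cH]2[cH]3[cH]74)[N](S(c1ccc(C)cc1)(=O)=O)CC[NH2:6]6>>C[C@H]1[C@H]2[C@H](OC[C@@H]2[C@H:4]([C@@H](C)[C@@H](C)O)[OH:5])O[C@H]1C.[Ru:3]<-1<-2<-3<-4<-56(<-[cH]7[cH]1[cH]2[cH]5[cH]3[cH]47)[NH:6]CC[N]6S(c1ccc(C)cc1)(=O)=O`.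

The step is the reduction of a carbonyl group by a ruthenium hydride and the amine bound beside it. At the start Ru3 holds benzene and a tosylated ethylenediamine. The ethane bridge between the two nitrogens forms a chelate ring with the metal, and after the step the metal keeps its arene and both of these nitrogens. The origin of energies and coordinates is the neural network potential OrbMol v2. On the other partner, C4 carries a fused bicyclic ether bearing two methyl groups, and also a branched side chain ending in a secondary alcohol. That hydroxy group stays untouched from start to end. The drawing of the product fixes the configuration at the new stereocentre C4. As drawn, C4-H3 and O5-H6 form while Ru3-H3 and N6-H6 break.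

The drawing leaves several matters open. Do the two partners stay together or drift apart while the hydrogens cross? The two molecules form a single complex at the start and at the end. Does the hydride travel alone, with the proton following in a separate stage, or do both hydrogens cross in one passage? The path runs through to the alcohol, and it is less sure that no ion pair, with the hydride alone moved, lies on the way behind a saddle point of its own. How far has each hydrogen gone at the top of the path? At the saddle point the hydride lies nearer to carbon than to the metal but still bridges both, and the proton is on the move. C4-H3 is 1.25 Å in the transition state, and Ru3-H3 is 1.87 Å at the saddle. At the transition state O5-H6 reads 1.29 Å, and N6-H6 measures 1.21 Å in the transition structure. At the transition state O5-C4 comes to 1.33 Å, and Ru3-N6 is 2.08 Å at the saddle point. The angle Ru3-H3-C4 is 149° at the saddle, and the angle N6-H6-O5 is 166° at the transition state. No bond lengths are given for the start and the end, as too few were checked.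

How much energy does the passage ask, and where does it end? OrbMol v2 aims to copy ωB97M-V/def2-TZVPD; a small network trained at that level on similar steps corrected its electronic energies. The electronic energies hold no zero-point energy, while a hydrogen moves in this step. Barriers count from the first minimum, as gas-phase electronic energy. Crossing the saddle point costs an activation barrier of 18.9 kcal/mol. One conformer and arrangement of the partners was followed, and a lower one is not ruled out. The step ends 9.6 kcal/mol above its start. This is a single step of the cycle, from a complex taken as formed.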